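`N#CC[N:7]=[N+:6]=[N-:8].COC(=O)[C:2]#[C:4]C(F)(F)F`

A methylene group bearing a cyano group sits on N7 of the azide, and the alkyne carries an ester group on C2 and a trifluoromethyl group on C4: `N#CC[N:7]=[N+:6]=[N-:8].COC(=O)[C:2]#[C:4]C(F)(F)F>>COC(=O)[c:2]1[n:8][n:6][n:7](CC#N)[c:4]1C(F)(F)F`. The step drawn here, read from left to right, is a 1,3-dipolar cycloaddition of an azide to an alkyne.

What is each molecule? `N#CC[N:7]=[N+:6]=[N-:8]` holds an unbranched chain of three nitrogens, N7, N6 and N8, with the formal positive charge on N6 and the formal negative charge on N8. `COC(=O)[C:2]#[C:4]C(F)(F)F` is a methyl ester, its carbonyl carbon bonded directly to C2, and C2 and C4 are joined by a triple bond. Neither alkyne carbon bears a hydrogen.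

Which bonds change, and between which atoms? Two bonds form, N7-C4 and N8-C2. N7, the azide end that carries the methylene group, bonds to the alkyne carbon with the trifluoromethyl group. N8, the azide end that carries no group, bonds to the alkyne carbon with the ester group. C4-C2, the triple bond of the alkyne, becomes a ring bond.

What is new in the product? `COC(=O)[c:2]1[n:8][n:6][n:7](CC#N)[c:4]1C(F)(F)F` has a five-membered ring of two carbons and three nitrogens, and no atom in it carries a formal charge. N7 now has three neighbours: N6, C4 and the methylene carbon. N8 has two, N6 and C2.

In this class two molecules meet at the saddle point; its barriers here are measured from the separated molecules, at B3LYP-D3(BJ)/def2-SVP, gas phase, on that level's own geometries and harmonic frequencies.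

Zero-point energy is what a molecule's vibrations keep at absolute zero; a barrier takes in its change from starting point to saddle point.

In electronic energy the barrier is 8.0 kcal/mol, with zero-point energy 8.6 kcal/mol: this step's correction comes to +0.6 kcal/mol.

The class is counted over 177 steps: their median correction is +0.7 kcal/mol, and four in five of them fall between +0.5 kcal/mol and +0.9 kcal/mol; the step told here lies inside that range.

With only the electronic barrier of a further step in hand: add 0.7 kcal/mol, keep 0.2 kcal/mol as margin; at least four of five counted steps lay inside.

The rule's answer for this step is 8.7 kcal/mol, the calculated barrier 8.6 kcal/mol; they part by 0.1 kcal/mol: inside the margin.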